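What can be read off the drawing before any energy is asked for? The diene `[CH2:7]=[CH:2]/[CH:9]=[CH:1]/C(F)(F)F` carries a trifluoromethyl group on C1, one of its two reacting ends, while the other end, C7, is a plain methylene. The partner `[CH2:3]=[CH:6][N+](=O)[O-]` carries a nitro group on C6, and C3 is its methylene end. C7-C6 forms and C1-C3 forms, so a ring closes. Inside the diene, C7-C2 drops to a single bond and C9-C1 drops to a single bond, C2-C9 rises to a double bond, and in the partner C6-C3 drops to a single bond. The reacting atoms form a ring of six atoms at the transition state, which is endo. The product is `O=[N+]([O-])[C@H]1CC=C[C@@H](C(F)(F)F)C1`.

How high would one place the climb from these structures alone? The forecaster reasoned that the nitro group makes its alkene very reactive. It reasoned that the trifluoromethyl group pulls electrons as well and should leave the diene somewhat deactivated. The barrier was therefore expected to be moderate. For the reaction energy, the forecaster argued that trading two pi bonds for two sigma bonds should release a lot of energy, and that the substituents would change this only slightly.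

Before any number can be weighed, its convention has to be known: the level is ωB97M-V/def2-TZVP//B3LYP-D3(BJ)/def2-SVP in the gas phase and the energies are given in electronic energy, unless something else is named; a barrier is counted from the separated molecules. In that convention the saddle point stands for a barrier of 15.7 kcal/mol in electronic energy above the separated molecules at ωB97M-V/def2-TZVP//B3LYP-D3(BJ)/def2-SVP in the gas phase. On the height of the climb, the blind forecast of 17.0 kcal/mol for the barrier in electronic energy above the separated molecules at ωB97M-V/def2-TZVP//B3LYP-D3(BJ)/def2-SVP in the gas phase lies 1.3 kcal/mol over the calculated value and counts as a hit. The two sides of the reaction are separated by a reaction energy in electronic energy between the separate, relaxed molecules of the two sides at ωB97M-V/def2-TZVP//B3LYP-D3(BJ)/def2-SVP in the gas phase that comes to -51.6 kcal/mol. The blind forecast of -39.0 kcal/mol for the reaction energy in electronic energy between the separate, relaxed molecules of the two sides at ωB97M-V/def2-TZVP//B3LYP-D3(BJ)/def2-SVP in the gas phase lies 12.6 kcal/mol over the calculated value.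

From where is the count taken? The two partners can form a complex, and with that zero the same saddle point means a barrier of 18.3 kcal/mol in electronic energy above the complex of the two partners at ωB97M-V/def2-TZVP//B3LYP-D3(BJ)/def2-SVP in the gas phase. At the level of the geometries, counted from the complex of the two partners the barrier in electronic energy at B3LYP-D3(BJ)/def2-SVP in the gas phase is 4.5 kcal/mol higher than counted from the separated molecules. One caution: in a basis of this size each partner borrows the other's basis functions once the two are close, which lowers the complex and the transition state by a few kcal/mol against the separated molecules (basis-set superposition).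

What does the choice of level do on unchanged geometries? Side by side, on the geometries optimised at B3LYP-D3(BJ)/def2-SVP, the saddle point's and those of the minima on both sides, the barrier in electronic energy above the separated molecules in the gas phase comes to 8.2 kcal/mol at B3LYP-D3(BJ)/def2-SVP, 9.9 kcal/mol at M06-2X/6-31G(d), 6.6 kcal/mol at PBE0-D3(BJ)/def2-SVP, 12.2 kcal/mol at ωB97X-D/def2-SVP and 15.7 kcal/mol at ωB97M-V/def2-TZVP. Against the geometry's own level the shifts can be named one at a time. In electronic energy in the gas phase, the change from B3LYP-D3(BJ)/def2-SVP to PBE0-D3(BJ)/def2-SVP//B3LYP-D3(BJ)/def2-SVP lowers the barrier, counted from the separated molecules, by 1.6 kcal/mol. In electronic energy in the gas phase, the change from B3LYP-D3(BJ)/def2-SVP to M06-2X/6-31G(d)//B3LYP-D3(BJ)/def2-SVP raises the barrier, counted from the separated molecules, by 1.7 kcal/mol. In electronic energy in the gas phase, the change from B3LYP-D3(BJ)/def2-SVP to ωB97X-D/def2-SVP//B3LYP-D3(BJ)/def2-SVP raises the barrier, counted from the separated molecules, by 4.0 kcal/mol.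

What remains to be asked is the medium. For the continuum models of toluene, going from the gas phase to a conductor-like polarizable continuum model of toluene at B3LYP-D3(BJ)/def2-SVP, in electronic energy, moves the barrier, counted from the separated molecules, by 0.0 kcal/mol, which counts as about the same, and going from the gas phase to the SMD (solvation model based on density) continuum model of toluene at B3LYP-D3(BJ)/def2-SVP, in electronic energy, moves the barrier, counted from the separated molecules, by 0.1 kcal/mol, which counts as about the same. For acetonitrile, going from the gas phase to a conductor-like polarizable continuum model of acetonitrile at B3LYP-D3(BJ)/def2-SVP, in electronic energy, moves the barrier, counted from the separated molecules, by 0.1 kcal/mol, which counts as about the same, and going from the gas phase to the SMD (solvation model based on density) continuum model of acetonitrile at B3LYP-D3(BJ)/def2-SVP, in electronic energy, moves the barrier, counted from the separated molecules, by 0.8 kcal/mol, which counts as about the same.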